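In `C[C:10]#[N+:5][N-:4]/[C:6](C)=[C:1](/Cl)[CH3:2]>>C/[CH:10]=[N:5]/[N:4]=[C:6](/C)[C:1](Cl)=[CH2:2]` the bond H2-C10 forms and the bond H2-C2 breaks. That much the drawing demands of the hydrogen: H2 leaves the methyl carbon C2 and arrives on the nitrile carbon C10. What else has to be read off the structures? C2 is attached to C1, the carbon that carries the chlorine, and C1 is doubly bonded to C6 in the reactant. In the product C2-C1 rises to a double bond, C1-C6 drops to a single bond, C6-N4 rises to a double bond, and N5-C10 drops from a triple to a double bond.

As drawn, from left to right, this step is a [1,6] shift of hydrogen from a methyl group, cis to the dipole on the far carbon of the vinyl group, to the nitrile carbon of an N-vinyl nitrile imine, giving an azine. This shift is one of two rival steps of this nitrile imine, and this calculation does not show it to beat the other, ring closure to a 4H-pyrazole.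

Ahead of any energy, a sceptic wants to know where the structures came from. The saddle point and the minima on both sides were optimised at B3LYP-D3(BJ)/def2-SVP, and every other level met here is a single point on those structures. Three things remain open. How high does the saddle point stand above the reactant? Where does the product lie? And how far do these answers depend on the level at which the energy is taken?

Energies are given in electronic energy at B3LYP-D3(BJ)/def2-SVP in the gas phase and a barrier is counted from the reactant at its lowest located minimum, unless something else is named. For the passage of H2 from C2 to C10, the calculation gives a 23.7 kcal/mol barrier at B3LYP-D3(BJ)/def2-SVP in the gas phase, in electronic energy, above the reactant at its lowest located minimum. Beyond the saddle point stands the product, with a reaction energy of -17.0 kcal/mol at B3LYP-D3(BJ)/def2-SVP in the gas phase, in electronic energy, between the reactant and the product, each at its lowest located minimum.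

Does that barrier belong to this one level alone? The structures stay as they are for the next test, which keeps the same functional and changes the basis set. The saddle point now stands at a 23.9 kcal/mol barrier at B3LYP-D3(BJ)/def2-TZVP//B3LYP-D3(BJ)/def2-SVP in the gas phase, in electronic energy, above the reactant at its lowest located minimum. The product comes with a reaction energy of -18.1 kcal/mol at B3LYP-D3(BJ)/def2-TZVP//B3LYP-D3(BJ)/def2-SVP in the gas phase, in electronic energy, between the reactant and the product, each at its lowest located minimum. What has the change of basis set done to the barrier itself? Going from B3LYP-D3(BJ)/def2-SVP to B3LYP-D3(BJ)/def2-TZVP//B3LYP-D3(BJ)/def2-SVP, in electronic energy in the gas phase, moves the barrier, counted from the reactant at its lowest located minimum, by 0.2 kcal/mol: the two values count as about the same.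

That tests only one change. The last level replaces the functional and the basis set at once, again on the same structures. Its answer for the saddle point is a 23.9 kcal/mol barrier at ωB97X-D/6-311+G(d,p)//B3LYP-D3(BJ)/def2-SVP in the gas phase, in electronic energy, above the reactant at its lowest located minimum. Its answer for the product is a reaction energy of -21.9 kcal/mol at ωB97X-D/6-311+G(d,p)//B3LYP-D3(BJ)/def2-SVP in the gas phase, in electronic energy, between the reactant and the product, each at its lowest located minimum. What remains is the same check against the geometry's own level. Going from B3LYP-D3(BJ)/def2-SVP to ωB97X-D/6-311+G(d,p)//B3LYP-D3(BJ)/def2-SVP, in electronic energy in the gas phase, moves the barrier, counted from the reactant at its lowest located minimum, by 0.2 kcal/mol: the two values count as about the same.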